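`C[Si](C)(C)[N:4]=[N+:7]=[N-:9].C/[CH:5]=[CH:3]\C=O`

Let me start with what stays put. Both reactions use the same partner, `C/[CH:5]=[CH:3]\C=O`, with its double bond C5-C3 and the carbonyl group on C3. Both also bring a chain of three nitrogens, N4, N7 and N9. I write the trimethylsilyl member down as drawn: `C[Si](C)(C)[N:4]=[N+:7]=[N-:9].C/[CH:5]=[CH:3]\C=O>>C[Si](C)(C)[N:4]1[N:7]=[N:9][C@@H:3](C=O)[C@H:5]1C`. Now the 4-methylphenyl member: `Cc1ccc([N:4]=[N+:7]=[N-:9])cc1.C/[CH:5]=[CH:3]\C=O>>Cc1ccc([N:4]2[N:7]=[N:9][C@@H:3](C=O)[C@H:5]2C)cc1`.

I read the bonds off the drawings. N4-C5 forms. N9-C3 forms. That is two new bonds, and each product has a ring of five atoms: N4, N7, N9, C3 and C5. C5-C3 drops to a single bond. N4-N7 drops to a single bond as well.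

Now the one difference. It is the group on N4. In one member, silicon is attached to N4. In the other, a ring carbon of the 4-methylphenyl group is. N4 gains a bond in this step. I place the change directly on a reacting atom, then.

That leaves me three questions. What happens to the barrier? How far has each new bond come at the transition state? Where does each step end?

I start with the barrier, and I fix the setting for it. The setting, unless another is named: electronic energy, ωB97M-V/def2-TZVP//B3LYP-D3(BJ)/def2-SVP, the gas phase, with a barrier measured from the separated molecules. In the calculation, from the trimethylsilyl member to the 4-methylphenyl member the barrier in electronic energy above the separated molecules at ωB97M-V/def2-TZVP//B3LYP-D3(BJ)/def2-SVP in the gas phase goes down by 2.7 kcal/mol, from 18.9 kcal/mol to 16.2 kcal/mol.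

Next I look inside each transition state, one bond at a time. The bond orders are of Wiberg's kind, in the IAO basis, at B3LYP-D3(BJ)/def2-SVP. N4 carries the group. I ask about N4-C5 next. How far has it come in each member? The share of its change in bond order that N4-C5 has made at the transition state of the 4-methylphenyl member, 40%, is smaller than that at the transition state of the trimethylsilyl member, 47%.

Then I move to the other end of the chain, to N9-C3, and to the mean of the two forming bonds. The two members are about the same in the mean share of their change in bond order that the two forming bonds have made and the share of its change in bond order that N9-C3 has made, all at the transition state. I note that and move on.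

How evenly do the two new bonds change in each member? The synchronicity at the transition state of the 4-methylphenyl member, 0.92, is larger than that at the transition state of the trimethylsilyl member, 0.85.

Now the end of the step. Both rings are closed, and both products are drawn with N7 and N9 doubly bonded. I compare the two sides of each reaction. Computed this way, the reaction energy in electronic energy between the separate, relaxed molecules of the two sides at ωB97M-V/def2-TZVP//B3LYP-D3(BJ)/def2-SVP in the gas phase for the trimethylsilyl member, -21.6 kcal/mol, is higher than that for the 4-methylphenyl member, -27.7 kcal/mol.

One barrier comparison remains, and I set it beside the one I already have. The barrier in electronic energy above the separated molecules at B3LYP-D3(BJ)/def2-SVP in the gas phase for the trimethylsilyl member, 13.8 kcal/mol, is higher than that for the 4-methylphenyl member, 10.9 kcal/mol.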